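Which bonds have to be made and broken in `FC(F)(F)[C:8]([CH:6]=[CH2:2])=[O:7].C1C[CH:3]=[CH:5]1>>FC(F)(F)[C:8]1=[CH:6][CH2:2][C@@H:5]2CC[C@@H:3]2[O:7]1`, and what does the calculation give for the barrier of this step?

The step drawn here, read from left to right, is a hetero-Diels-Alder reaction of a heterodiene with an alkene.

Two bonds have to be made, C2-C5 and O7-C3; the four other changes are changes of bond order. C8-O7 drops to a single bond. C2-C6 drops to a single bond. C5-C3 drops to a single bond. C6-C8 rises to a double bond.

The four-atom heterodiene runs O7, C8, C6, C2 in a vinyl ketone: O7 is the carbonyl oxygen, C8 is the carbonyl carbon, and C8 also carries the trifluoromethyl group. C6 bears one hydrogen, and C2 is a methylene end with two hydrogens. The alkene is cyclobutene, a four-membered ring whose double bond joins C3 and C5. Each of these two atoms bears one hydrogen and carries no substituent beyond the ring, and the two remaining ring atoms are methylene groups. O7 bonds to C3, and C2 bonds to C5.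

The new ring of the product has six members, O7, C8, C6, C2, C5 and C3, and it shares C5-C3 with the four-membered ring of cyclobutene. C3 now bears O7 and its one hydrogen, C5 now bears C2 and its one hydrogen, and both are drawn as stereocentres. The trifluoromethyl group stands on C8, which now carries O7 by a single bond. At the saddle point the reacting atoms form a ring of six atoms, and the transition state is exo.

Geometries from B3LYP-D3(BJ)/def2-SVP; on them electronic energies in the gas phase, barriers from the separated molecules. This step's barrier is 16.9 kcal/mol at B3LYP/def2-SVP and 9.9 kcal/mol at B3LYP-D3(BJ)/def2-SVP: it moves by -7.0 kcal/mol. Eight of ten of the 153 steps of its class computed alike show a move between -8.5 kcal/mol and -6.5 kcal/mol, with a median of -7.4 kcal/mol: this step lies inside that span. Add the class's median to a barrier at B3LYP/def2-SVP: in eight of ten or more of these steps the sum lay within 1.1 kcal/mol of the barrier at B3LYP-D3(BJ)/def2-SVP; on a next step of the class allow for as much. Held against this step: the sum, 9.5 kcal/mol, lies 0.4 kcal/mol from the barrier at B3LYP-D3(BJ)/def2-SVP, 9.9 kcal/mol: inside the allowance.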